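Take a look at the two molecules as drawn, and put your finger on the reacting atoms. In `C[N-:3][N+:4]#[C:9]C(F)(F)F` you have a chain of three reacting atoms: N3, N4 and C9. N3 carries a methyl group and a formal negative charge, N4 carries a formal positive charge, and C9 carries a trifluoromethyl group and is triple-bonded to N4. In `COC(=O)O[CH:8]=[C:5](C)C` the reacting atoms are the two ends of a double bond. C8 bears one hydrogen and the oxygen of the carbonate group, while C5 bears two methyl groups.

What can these two molecules do? Each end of the chain has to find one end of the double bond, and you can pair them in two ways. In the first pairing, C9-C5 forms and N3-C8 forms, as drawn here: `C[N-:3][N+:4]#[C:9]C(F)(F)F.COC(=O)O[CH:8]=[C:5](C)C>>COC(=O)O[C@H:8]1[N:3](C)[N:4]=[C:9](C(F)(F)F)[C:5]1(C)C`. This one goes by the name methyl-bearing carbon at carbon, where the methyl-bearing carbon is C5 and it meets the carbon end of the chain. In the second pairing, C9-C8 forms and N3-C5 forms, as drawn here: `C[N-:3][N+:4]#[C:9]C(F)(F)F.COC(=O)O[CH:8]=[C:5](C)C>>COC(=O)O[C@H:8]1[C:9](C(F)(F)F)=[N:4][N:3](C)[C:5]1(C)C`. This one goes by the name methyl-bearing carbon at nitrogen, where C5 meets the nitrogen end. Either way, the new ring holds five atoms: C5, C8, C9, N3 and N4. Either way, too, C5-C8 drops to a single bond and N4-C9 drops to a double bond.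

What would you expect from the structures alone? The forecaster reasoned that the trifluoromethyl group should make the three-atom chain strongly electron-poor. The forecaster reasoned that the filled orbital of the double bond would donate into the empty orbital of the chain, and that this empty orbital would sit mostly on C9. The forecaster thought that the carbonate oxygen would push the largest coefficient of the filled orbital onto C5. The forecaster thought that C8 would be left able to carry positive character. The forecaster expected that C9 should bond to C5 and that N3 should bond to C8. The forecaster judged that the two methyl groups on C5 would erode the margin of that pairing, and that the orbital effects would outweigh them. The forecaster expected that the methyl-bearing carbon at carbon path would have the lower barrier.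

Here the energies enter, all on one footing: energies are given in electronic energy at ωB97M-V/def2-TZVP//B3LYP-D3(BJ)/def2-SVP in the gas phase and a barrier is counted from the separated molecules, unless something else is named. The blind forecast that the methyl-bearing carbon at carbon path would have the lower barrier does not hold: the barrier in electronic energy above the separated molecules at ωB97M-V/def2-TZVP//B3LYP-D3(BJ)/def2-SVP in the gas phase on the methyl-bearing carbon at carbon path, 7.2 kcal/mol, and that on the methyl-bearing carbon at nitrogen path, 7.9 kcal/mol, are about the same.

Now follow each pairing to its saddle point. Where do the new bonds stand there? The optimised structure has 2.34 Å for C9-C5 and 2.42 Å for N3-C8 at the transition state of the methyl-bearing carbon at carbon path. Its rival shows 2.28 Å for C9-C8 and 2.47 Å for N3-C5 at the transition state of the methyl-bearing carbon at nitrogen path. A convention for charges and bond changes: charges are IAO charges and bond orders are Wiberg bond orders in the IAO basis, at B3LYP-D3(BJ)/def2-SVP. How far along are the two saddle points? The transition state is early in both paths.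

How far apart do they lie in energy? The barrier in electronic energy above the separated molecules at ωB97M-V/def2-TZVP//B3LYP-D3(BJ)/def2-SVP in the gas phase of the methyl-bearing carbon at nitrogen path and that of the methyl-bearing carbon at carbon path lie 0.7 kcal/mol apart, which counts as about the same. The methyl-bearing carbon at carbon path and the methyl-bearing carbon at nitrogen path lie too close to name a winner.

What, then, differs between the two saddle points? Take the ends of the chain, and you find that the two paths are about the same in the charge on C9 and the charge on N3, all at the transition state. Turn to the two carbons of the old double bond. One saddle point carries a charge of 0.00 e on C5 at the transition state of the methyl-bearing carbon at carbon path and a charge of 0.04 e on C8. The other carries a charge of 0.02 e on C8 at the transition state of the methyl-bearing carbon at nitrogen path and a charge of 0.03 e on C5.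

What about the two rings at the end of the paths, `COC(=O)O[C@H]1N(C)N=C(C(F)(F)F)C1(C)C` and `COC(=O)O[C@H]1C(C(F)(F)F)=NN(C)C1(C)C`? The reaction energy in electronic energy between the separate, relaxed molecules of the two sides at ωB97M-V/def2-TZVP//B3LYP-D3(BJ)/def2-SVP in the gas phase on the methyl-bearing carbon at nitrogen path, -73.3 kcal/mol, is higher than that on the methyl-bearing carbon at carbon path, -77.3 kcal/mol.

Finally, set beside the barriers you have seen the pair from the geometry's own level: the barrier in electronic energy above the separated molecules at B3LYP-D3(BJ)/def2-SVP in the gas phase on the methyl-bearing carbon at nitrogen path, 2.7 kcal/mol, is higher than that on the methyl-bearing carbon at carbon path, 0.9 kcal/mol.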